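In `C[C:4]#[N+:10][CH-:1]/[CH:8]=[C:2](/C1CCCC1)[CH3:6]>>C/[CH:4]=[N:10]/[CH:1]=[CH:8]\[C:2](C1CCCC1)=[CH2:6]`, the bond to be made is H6-C4 and the bond to be broken is H6-C6. As drawn, from left to right, this step is a [1,6] shift of hydrogen from a methyl group, cis to the dipole on the far carbon of the vinyl group, to the nitrile carbon of a C-vinyl nitrile ylide, giving a 2-azatriene. The reactant is the nitrile ylide: C4 carries a methyl group and a triple bond to N10, N10 bears the formal positive charge, and C1 bears the formal negative charge and one hydrogen. C1 is joined by a single bond to C8, which has one hydrogen and a double bond to C2. C2 carries the cyclopentyl group and the methyl carbon C6, which holds H6 and two further hydrogens. In the product, C4 holds the former H6, its methyl group and a double bond to N10, and N10 is joined by a single bond to C1. C8-C1 rises to a double bond, C2-C8 drops to a single bond, and C6-C2 rises to a double bond, which makes C6 a methylene end. The product carries no formal charge. A barrier is counted from the reactant at its lowest located minimum; barriers are told in electronic energy, at B3LYP-D3(BJ)/def2-SVP; a solvent model enters by single points alone, on the geometries optimised in the gas phase. This step's barrier is 14.9 kcal/mol in a conductor-like polarizable continuum model of acetonitrile and 15.6 kcal/mol in the SMD (solvation model based on density) continuum model of acetonitrile: the change of model shifts the barrier by +0.7 kcal/mol. With 166 steps of this class counted, the median shift of the barrier is +0.6 kcal/mol; eight of ten lie between +0.5 kcal/mol and +0.8 kcal/mol; this step is one of the counted; it lies within that span. For a further step that belongs to this class, add 0.6 kcal/mol to its barrier in the conductor-like model of acetonitrile to estimate the one in the SMD model of acetonitrile, plus or minus 0.2 kcal/mol, the farthest that the span runs from its median; the margin is on the shift alone, not on how true either model is. Carried out on this step, the rule gives 14.9 kcal/mol plus 0.6 kcal/mol, that is 15.5 kcal/mol; in the SMD model of acetonitrile the calculation finds 15.6 kcal/mol; the two lie 0.1 kcal/mol apart, inside the margin; the barrier in the conductor-like model of acetonitrile, left as it is, lies 0.7 kcal/mol from the value computed in the SMD model of acetonitrile.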